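Start with the drawing: `N#CC[N:5]=[N+:9]=[N-:7].FC(F)(F)c1cccc(C[C:8]#[CH:6])c1>>N#CC[n:5]1[n:9][n:7][c:8](Cc2cccc(C(F)(F)F)c2)[cH:6]1`. On the azide, N5 carries a methylene that leads straight to the cyano group, and N9 is bonded to both N5 and N7. On the alkyne, C6 is the end carbon and carries a hydrogen. C8 carries a methylene that leads to a benzene ring, and that ring bears the trifluoromethyl group. Two bonds form, N5-C6 and N7-C8. The product holds a five-membered ring with three nitrogens and two carbons.

The step drawn here, read from left to right, is a 1,3-dipolar cycloaddition of an azide to an alkyne.

The forecaster reasoned that both partners were unactivated. It reasoned that the alkyne would lose a pi bond at the transition state, and that the azide would lose its dipolar character there too. The forecaster expected the gain from the new aromatic ring to arrive only afterwards. Those costs should set the height of the barrier. The forecaster reasoned that two pi bonds would be traded for two sigma bonds. It expected the end of the azide's high-energy dipolar character to add to the release of energy. The reaction should therefore run strongly downhill.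

To put numbers on this, the level is ωB97M-V/def2-TZVP//B3LYP-D3(BJ)/def2-SVP in the gas phase, the energies are given in electronic energy and a barrier is counted from the separated molecules, unless something else is named. For the climb itself, the calculation arrives at a 19.1 kcal/mol barrier above the separated molecules, in electronic energy at ωB97M-V/def2-TZVP//B3LYP-D3(BJ)/def2-SVP in the gas phase. The blind forecast of 24.5 kcal/mol for the barrier in electronic energy above the separated molecules at ωB97M-V/def2-TZVP//B3LYP-D3(BJ)/def2-SVP in the gas phase proved 5.4 kcal/mol too high.

The first correction yields a 19.7 kcal/mol barrier above the separated molecules, in electronic energy with zero-point energy at ωB97M-V/def2-TZVP//B3LYP-D3(BJ)/def2-SVP in the gas phase. The enthalpy of activation is the heat content of the saddle point minus that of the separated molecules. Next comes a 19.5 kcal/mol barrier above the separated molecules, in enthalpy at ωB97M-V/def2-TZVP//B3LYP-D3(BJ)/def2-SVP in the gas phase. The climb in free energy comes out as a 30.8 kcal/mol barrier above the separated molecules, in free energy (harmonic, 1 atm) at ωB97M-V/def2-TZVP//B3LYP-D3(BJ)/def2-SVP in the gas phase. Treating the low modes separately gives a 32.8 kcal/mol barrier above the separated molecules, in free energy (low modes after Grimme, 1 atm) at ωB97M-V/def2-TZVP//B3LYP-D3(BJ)/def2-SVP in the gas phase. A change of standard state gives a 28.9 kcal/mol barrier above the separated molecules, in free energy (harmonic, 1 M) at ωB97M-V/def2-TZVP//B3LYP-D3(BJ)/def2-SVP in the gas phase. Both changes at once give a 30.9 kcal/mol barrier above the separated molecules, in free energy (low modes after Grimme, 1 M) at ωB97M-V/def2-TZVP//B3LYP-D3(BJ)/def2-SVP in the gas phase.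

Now the method, with the structures left as they are. Keeping the structures of the saddle point and of the minima on both sides as B3LYP-D3(BJ)/def2-SVP gave them, the barrier in electronic energy above the separated molecules in the gas phase is 13.5 kcal/mol at B3LYP-D3(BJ)/def2-SVP, 12.2 kcal/mol at B3LYP-D3(BJ)/6-31G(d), 16.9 kcal/mol at B3LYP-D3(BJ)/def2-TZVP, 13.4 kcal/mol at PBE0-D3(BJ)/def2-SVP and 19.1 kcal/mol at ωB97M-V/def2-TZVP. Taken one by one, set against B3LYP-D3(BJ)/def2-SVP, B3LYP-D3(BJ)/6-31G(d)//B3LYP-D3(BJ)/def2-SVP lowers the barrier, counted from the separated molecules, by 1.3 kcal/mol; both barriers are in electronic energy in the gas phase. Next, set against B3LYP-D3(BJ)/def2-SVP, B3LYP-D3(BJ)/def2-TZVP//B3LYP-D3(BJ)/def2-SVP raises the barrier, counted from the separated molecules, by 3.4 kcal/mol; both barriers are in electronic energy in the gas phase. For the other functional, set against B3LYP-D3(BJ)/def2-SVP, PBE0-D3(BJ)/def2-SVP//B3LYP-D3(BJ)/def2-SVP moves the barrier, counted from the separated molecules, by 0.1 kcal/mol: the two values count as about the same; both barriers are in electronic energy in the gas phase.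

Now to where the step leads. The path shows a -71.2 kcal/mol reaction energy between the minima at the two ends of the path, in electronic energy at ωB97M-V/def2-TZVP//B3LYP-D3(BJ)/def2-SVP in the gas phase. The same path also shows a -69.9 kcal/mol reaction energy between the minima at the two ends of the path, in electronic energy at B3LYP-D3(BJ)/def2-SVP in the gas phase. The separate molecules show a -74.4 kcal/mol reaction energy between the separate, relaxed molecules of the two sides, in electronic energy at ωB97M-V/def2-TZVP//B3LYP-D3(BJ)/def2-SVP in the gas phase. The blind forecast of -61.0 kcal/mol for the reaction energy in electronic energy between the separate, relaxed molecules of the two sides at ωB97M-V/def2-TZVP//B3LYP-D3(BJ)/def2-SVP in the gas phase proved 13.4 kcal/mol too high.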